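Let us start with what is drawn on the board. The reactant is `[H]/[N:5]=[C:6](\[NH:4]C)[CH:7]1[CH2:1][CH:2]1C`. C7 is a ring carbon of a three-membered ring, joined to C1 and to C2, and outside the ring it is joined to C6. C1 is a methylene group. C2 carries a methyl group. C6 is the amidine carbon, with the imine nitrogen N5 on one side and the methylamino nitrogen N4 on the other. The products are `C[NH:4][CH:7]=[C:6]=[NH:5]` and `C[CH:2]=[CH2:1]`.

Now we read off what has to happen. C7-C2 breaks and C7-C1 breaks, so C7 leaves the ring and the remaining carbons go off as the alkene. N4-C6 breaks and C7-N4 forms, so the methylamino group moves over to the neighbouring carbon. C7-C6 rises to a double bond, and so does C1-C2.

What would somebody say who has only these drawings? The forecaster pictured C7 being expelled from the ring as a divalent carbon while the amino group shifts onto it. It reasoned that the methyl group on C2 should make the stretching of C7-C2 the cheaper way to open the ring. The forecaster argued that N4-C6 could not give way until C7 had become electron-deficient enough to accept the lone pair of N4, so the amino shift was expected to come at the end. One would then expect a single saddle point during the ring opening, with the migration expected to unfold behind it. The forecaster judged that the heavy-atom motion would be largely done at that saddle point, so its position was expected to be late. For the height, the forecaster reasoned that losing two ring bonds should be only partly repaid by the release of the ring and by the new products.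

Now we walk along the path itself. Two conventions for the board: the charges are IAO charges and the bond orders are of Wiberg's kind, in the IAO basis. And for the energies, what follows is electronic energy at B3LYP-D3(BJ)/def2-SVP in the gas phase wherever nothing else is named, with each barrier counted from the minimum at the reactant end of the path.

Where along the walk do we meet the saddle point? In the calculation, the transition state lies at 53% of the stretch of the path in which the bonds change. A point close beside it lets us look at all four bonds around C7 and N4 at once: at 50% of the stretch of the path in which the bonds change the electronic energy at B3LYP-D3(BJ)/def2-SVP in the gas phase is 89.2 kcal/mol above the minimum at the reactant end of the path, with C7-N4 at 1.98 Å (bond order 0.39), N4-C6 at 1.46 Å (0.90), C7-C2 at 2.63 Å (0.15), C7-C1 at 2.34 Å (0.21). Let us keep our eyes on the two ring bonds against the two bonds of N4 in that set.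

How do the bonds compare at the top itself? For the methyl-bearing side of the ring, at the transition state, C7-C2 is further along than N4-C6. On the position of the saddle point, the blind forecast that the transition state would be late holds: judged by how far the bond changes have come, the transition state is late.

Which bond moves when? We can mark each one on the board. C7-C2 reaches half of its change at 35% of the stretch of the path in which the bonds change, and C7-C1 reaches half of its change at 39% of that stretch. Then come the bonds of the nitrogen: C7-N4 reaches half of its change at 57% of that stretch, and N4-C6 reaches half of its change at 79% of that stretch. Concerning the sequence, the blind forecast that C7-C2 would change before N4-C6 along the path holds: along the path C7-C2 changes before N4-C6. The forecast that the path would run in two stages holds: the path runs in two stages through a single transition state, with no minimum between them.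

What remains to look at is the end of the stretch, where the question is how things stand between N4 and its old partner C6. The computed path shows that at 99% of the stretch of the path in which the bonds change the electronic energy at B3LYP-D3(BJ)/def2-SVP in the gas phase is 67.1 kcal/mol above the minimum at the reactant end of the path, with C7-N4 at 1.43 Å (bond order 0.98), N4-C6 at 1.98 Å (0.22), C7-C2 at 3.26 Å (0.00), C7-C1 at 3.17 Å (0.01).

Finally, the height of the climb. The saddle point stands for a barrier of 89.6 kcal/mol in electronic energy above the minimum at the reactant end of the path at B3LYP-D3(BJ)/def2-SVP in the gas phase. A single-point energy on the same geometries yields a barrier of 90.2 kcal/mol in electronic energy above the minimum at the reactant end of the path at ωB97M-V/def2-TZVP//B3LYP-D3(BJ)/def2-SVP in the gas phase. As to the size of the climb, the blind forecast of 60.0 kcal/mol for the barrier in electronic energy above the minimum at the reactant end of the path at B3LYP-D3(BJ)/def2-SVP in the gas phase lies 29.6 kcal/mol under the calculated value.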